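`[H]/[N:7]=[C:1](\C(C)=O)[O:9][CH:6]=O`

Reading the drawing: C1 carries an acetyl group, a double bond to N7 and a single bond to O9, and O9 in turn carries the formyl carbon C6, which puts the formyl group on oxygen: `[H]/[N:7]=[C:1](\C(C)=O)[O:9][CH:6]=O>>CC(=O)[C:1]([NH:7][CH:6]=O)=[O:9]`. The steps classed with this one are steps that start from one molecule, taken from two public data sets and computed anew; they share one pattern of bonds with it: a carbon-nitrogen bond forms, a carbon-oxygen bond breaks, a carbon-oxygen single bond becomes a double bond and a carbon-nitrogen double bond becomes a single bond. Of a structure only the changing bonds, and which of them have an atom in common, decide on membership; 9 non-hydrogen atoms is the largest member's size.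

The reactant is one open-chain molecule. N7 bears a single hydrogen besides its double bond to C1, and it has no bond to C6 as drawn. C6 bears one hydrogen and a doubly bonded oxygen of its own. The carbonyl carbon of the acetyl group stands directly on C1, with its methyl group one bond beyond. O9 is the one atom that links C1 with C6, and C1 is the one atom that links N7 with O9. The formyl carbon C6 passes from oxygen to nitrogen: N7-C6 forms and C6-O9 breaks. C1-O9 rises to a double bond, and N7-C1 drops to a single bond. At the saddle point N7, C1, O9 and C6 make up a ring of four atoms. New in the product are the carbonyl group at C1, with O9 as its oxygen, and the formyl group on N7, which now stands between two carbonyl carbons and bears its hydrogen.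

Both barriers are electronic energies in the gas phase, counted from the minimum at the reactant end of the path, on geometries from B3LYP-D3(BJ)/def2-SVP. +0.1 kcal/mol: by so much this step's barrier moves from B3LYP/def2-SVP, 25.1 kcal/mol, to B3LYP-D3(BJ)/def2-SVP, 25.2 kcal/mol. That move has a median of -0.5 kcal/mol in its class (50 steps computed alike) and runs from -1.0 kcal/mol to -0.1 kcal/mol in eight of ten: this step lies over the upper end of that span. In the median the class hardly moves, by -0.5 kcal/mol: what matters is the allowance; the barrier at B3LYP-D3(BJ)/def2-SVP of a next step computed alike is estimated by its barrier at B3LYP/def2-SVP with the class's median added, give or take 0.5 kcal/mol: eight of ten or more of the counted steps lay inside. Taken as it is, this step's barrier at B3LYP/def2-SVP misses the one at B3LYP-D3(BJ)/def2-SVP by 0.1 kcal/mol; the class's median added gives a sum of 24.6 kcal/mol, 0.6 kcal/mol away: outside the allowance; here the barrier at B3LYP/def2-SVP taken as it is lies nearer than the sum. This step is one of the 50 steps counted.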